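A: Start from the drawing, `C/[C:7](C(=O)O)=[C:4](/[OH:2])[C:5](N)=O`. C7 bears a methyl group and a carboxylic acid group and is drawn doubly bonded to C4. C4 bears the hydroxyl oxygen O2 and the amide carbon C5.

B: And the other side of the arrow?

A: `[H]/[O+:2]=[C-:4]\[C:7](C)(C(=O)O)[C:5](N)=O`. The amide carbon now sits on C7, beside the methyl and acid groups. So C5-C7 forms and C4-C5 breaks: the amide group moves from one carbon to its neighbour.

B: What is left on C4?

A: Only O2 and C7. As drawn, C4 carries a formal negative charge and O2, which keeps its hydrogen, a formal positive one. C4-C7 drops to a single bond, and C4-O2 rises to a double bond.

B: C4, C5 and C7 are the atoms that trade partners. What shape do they take at the saddle point?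

A: There the reacting atoms form a ring of three atoms. The saddle point and the minima on both sides of it were optimised at B3LYP-D3(BJ)/def2-SVP; each other level is a single point on those geometries.

B: Then my questions. How high is the barrier at the geometry's own level? What do the other two levels give for it? How far does the number move from one level to the next?

A: A convention before any energy: unless something else is named, an energy here is an electronic energy at B3LYP-D3(BJ)/def2-SVP in the gas phase, and a barrier is counted from the minimum at the reactant end of the path.

B: Agreed. The barriers, then.

A: The calculation gives that the barrier in electronic energy above the minimum at the reactant end of the path in the gas phase, always with the saddle point and the minima on both sides as optimised at B3LYP-D3(BJ)/def2-SVP, comes to 78.9 kcal/mol at B3LYP-D3(BJ)/def2-SVP, 77.2 kcal/mol at M06-2X/def2-TZVP and 75.9 kcal/mol at ωB97M-V/def2-TZVP.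

B: And the reaction energies?

A: For the geometry's own level the calculation gives a reaction energy of 59.0 kcal/mol in electronic energy between the minima at the two ends of the path at B3LYP-D3(BJ)/def2-SVP in the gas phase. Next comes a reaction energy of 56.5 kcal/mol in electronic energy between the minima at the two ends of the path at M06-2X/def2-TZVP//B3LYP-D3(BJ)/def2-SVP in the gas phase. The third value is a reaction energy of 54.6 kcal/mol in electronic energy between the minima at the two ends of the path at ωB97M-V/def2-TZVP//B3LYP-D3(BJ)/def2-SVP in the gas phase.

B: Now the shifts in the barrier, in the same order of levels.

A: By the calculation, going from B3LYP-D3(BJ)/def2-SVP to M06-2X/def2-TZVP//B3LYP-D3(BJ)/def2-SVP, in electronic energy in the gas phase, lowers the barrier, counted from the minimum at the reactant end of the path, by 1.7 kcal/mol.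

B: And the remaining level?

A: By the calculation, going from B3LYP-D3(BJ)/def2-SVP to ωB97M-V/def2-TZVP//B3LYP-D3(BJ)/def2-SVP, in electronic energy in the gas phase, lowers the barrier, counted from the minimum at the reactant end of the path, by 3.0 kcal/mol.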